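I begin with the drawing. The step is `Cl/[CH:5]=[CH:1]/[CH:7]=[CH2:3].Clc1ccccc1[CH:2]=[O:9]>>Clc1ccccc1[C@@H:2]1[CH2:3][CH:7]=[CH:1][C@H:5](Cl)[O:9]1`. On the left, a chlorine sits on C5, at one end of a four-carbon chain. At the other end, C3 is a methylene end. C5 is double-bonded to C1, C1 is singly bonded to C7, and C7 is double-bonded to C3. In the other molecule, C2 is an aldehyde carbon, double-bonded to O9. It carries a benzene ring, and that ring has a chlorine on the carbon next to the one bearing C2.

The step drawn here, read from left to right, is a hetero-Diels-Alder reaction of a diene with a heterodienophile.

Now I read the changes off the two sides. Two bonds form: C3-C2 and C5-O9. C2, C3, C7, C1, C5 and O9 end up in a six-membered ring. C7-C1 rises to a double bond. C3-C7 drops to a single bond. C1-C5 drops to a single bond. C2-O9 drops to a single bond. The chlorine stays on C5, and the benzene ring stays on C2.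

Next I fix the geometry. The saddle point and the minima on both sides were optimised at B3LYP-D3(BJ)/def2-SVP. At that saddle point the reacting atoms form a ring of six atoms, and the shape is endo. Every other level is a single point on those geometries.

So I have three questions. How far does the barrier differ from level to level? How high is it at each level? What is the reaction energy at each?

I settle the convention for what comes next: unless something else is named, an energy here is an electronic energy at B3LYP-D3(BJ)/def2-SVP in the gas phase and a barrier is counted from the separated molecules.

I take the shifts now, each counted from the geometry's own level. One level keeps the functional and swaps the basis set. From B3LYP-D3(BJ)/def2-SVP to B3LYP-D3(BJ)/6-31G(d)//B3LYP-D3(BJ)/def2-SVP the barrier, counted from the separated molecules, moves by 0.2 kcal/mol: the two values count as about the same; both barriers are in electronic energy in the gas phase. Another changes functional and basis set at once. From B3LYP-D3(BJ)/def2-SVP to PBE0-D3(BJ)/def2-TZVP//B3LYP-D3(BJ)/def2-SVP the barrier, counted from the separated molecules, moves by 0.5 kcal/mol: the two values count as about the same; both barriers are in electronic energy in the gas phase. A third brings in a new name again. From B3LYP-D3(BJ)/def2-SVP to ωB97M-V/def2-TZVP//B3LYP-D3(BJ)/def2-SVP the barrier, counted from the separated molecules, rises by 4.7 kcal/mol; both barriers are in electronic energy in the gas phase. The remaining two share one functional and differ in basis set. I take them in turn. From B3LYP-D3(BJ)/def2-SVP to ωB97X-D/6-311+G(d,p)//B3LYP-D3(BJ)/def2-SVP the barrier, counted from the separated molecules, rises by 5.1 kcal/mol; both barriers are in electronic energy in the gas phase. From B3LYP-D3(BJ)/def2-SVP to ωB97X-D/def2-TZVP//B3LYP-D3(BJ)/def2-SVP the barrier, counted from the separated molecules, rises by 7.1 kcal/mol; both barriers are in electronic energy in the gas phase.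

Now I want the barriers themselves, in the same order. With the saddle point and the minima on both sides kept as optimised at B3LYP-D3(BJ)/def2-SVP, the barrier in electronic energy above the separated molecules in the gas phase comes to 17.1 kcal/mol at B3LYP-D3(BJ)/def2-SVP, 17.3 kcal/mol at B3LYP-D3(BJ)/6-31G(d), 17.6 kcal/mol at PBE0-D3(BJ)/def2-TZVP, 21.8 kcal/mol at ωB97M-V/def2-TZVP, 22.2 kcal/mol at ωB97X-D/6-311+G(d,p) and 24.2 kcal/mol at ωB97X-D/def2-TZVP.

That leaves the reaction energies, again in the same order. I start with a reaction energy that comes to -26.4 kcal/mol between the separate, relaxed molecules of the two sides, in electronic energy at B3LYP-D3(BJ)/def2-SVP in the gas phase. Next comes a reaction energy that comes to -25.7 kcal/mol between the separate, relaxed molecules of the two sides, in electronic energy at B3LYP-D3(BJ)/6-31G(d)//B3LYP-D3(BJ)/def2-SVP in the gas phase. Then I have a reaction energy that comes to -27.9 kcal/mol between the separate, relaxed molecules of the two sides, in electronic energy at PBE0-D3(BJ)/def2-TZVP//B3LYP-D3(BJ)/def2-SVP in the gas phase. After it stands a reaction energy that comes to -26.6 kcal/mol between the separate, relaxed molecules of the two sides, in electronic energy at ωB97M-V/def2-TZVP//B3LYP-D3(BJ)/def2-SVP in the gas phase. The final two are a reaction energy that comes to -26.5 kcal/mol between the separate, relaxed molecules of the two sides, in electronic energy at ωB97X-D/6-311+G(d,p)//B3LYP-D3(BJ)/def2-SVP in the gas phase and a reaction energy that comes to -24.2 kcal/mol between the separate, relaxed molecules of the two sides, in electronic energy at ωB97X-D/def2-TZVP//B3LYP-D3(BJ)/def2-SVP in the gas phase.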